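`C[C:7](C)=[S+:6][O-:1].C[C:9]#[C:5]c1ccc([N+](=O)[O-])cc1`

Two methyl groups sit on C7 of the sulfine `C[C:7](C)=[S+:6][O-:1]`, and C7 is doubly bonded to S6. S6 carries a formal positive charge and is singly bonded to O1, which carries a formal negative charge. The alkyne `C[C:9]#[C:5]c1ccc([N+](=O)[O-])cc1` has a methyl group on C9 and a phenyl ring on C5, and that ring bears a nitro group para to C5. No hydrogen stands on any of the reacting atoms of either molecule. The reaction as drawn is `C[C:7](C)=[S+:6][O-:1].C[C:9]#[C:5]c1ccc([N+](=O)[O-])cc1>>C[C:7]1(C)[S:6][O:1][C:9](C)=[C:5]1c1ccc([N+](=O)[O-])cc1`. The step drawn here, read from left to right, is a 1,3-dipolar cycloaddition of a sulfine (a thiocarbonyl oxide) to an alkyne. The reacting unit of the sulfine is the chain C7, S6, O1, and its two ends, C7 and O1, take up the two carbons of the alkyne. C7 is joined to C5, the carbon with the aryl ring, and O1 is joined to C9, the carbon with the methyl group. C7-C5 and O1-C9 are thus the two new bonds, and the two methyl groups on C7 stand next to the aryl ring on C5 in the product. C7-S6 drops to a single bond, and C5-C9 drops from a triple to a double bond. S6-O1 is drawn as a single bond on both sides of the arrow. The product `C[C:9]1=[C:5](c2ccc([N+](=O)[O-])cc2)[C:7](C)(C)[S:6][O:1]1` holds a new five-membered ring of C7, S6, O1, C9 and C5, with formal charges gone from S6 and O1. C7 now bears four single bonds, and the ring keeps C5-C9 as its one double bond. The geometries come from B3LYP-D3(BJ)/def2-SVP; the barriers, electronic energies in the gas phase, count from the separated molecules. At M06-2X/def2-TZVP this step's barrier is 23.0 kcal/mol, at ωB97M-V/def2-TZVP 22.4 kcal/mol: a move by -0.6 kcal/mol. The class's own record, 511 steps computed alike: a median move of -0.5 kcal/mol, eight of ten from -1.1 kcal/mol to +0.2 kcal/mol: this step lies inside that span. The class's median move, -0.5 kcal/mol, is small: what counts on a next step of this class computed alike is the allowance: the barrier at M06-2X/def2-TZVP with the median added came within 0.7 kcal/mol of the barrier at ωB97M-V/def2-TZVP in eight of ten or more of these steps. For this step too the sum came within the allowance: 22.5 kcal/mol, 0.1 kcal/mol from its barrier at ωB97M-V/def2-TZVP.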